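`CC(C)[C@H:4](C(F)F)[C:6](=O)[CH:2]=[N+:1]=[N-:8]`

You have three bonds to watch, C4-C2, C4-C6 and C2-N1, in `CC(C)[C@H:4](C(F)F)[C:6](=O)[CH:2]=[N+:1]=[N-:8]>>CC(C)[C@H:4](C(F)F)[CH:2]=[C:6]=O.[N:1]#[N:8]`. The step drawn here, read from left to right, is a Wolff rearrangement. Which of the three is new on the right, and which are gone? C4-C2 forms, while C4-C6 and C2-N1 break. What do you find on the left? One molecule, a diazoketone. Its carbonyl carbon is C6, bonded to C4 on one side and to C2 on the other. C2 carries one hydrogen and is the carbon end of the diazo unit, a row of C2, N1 and N8 with a formal positive charge on N1 and a formal negative charge on N8. And what sits at C4? You see a stereocentre as drawn, with a hydrogen, an isopropyl group and a difluoromethyl group. What do you find on the right? Two molecules, a ketene and dinitrogen. C4 passes from C6 to C2. C6-C2 rises to a double bond, and you now read C6 as a carbon with double bonds to C2 and to oxygen. N1-N8, drawn double on the left, is drawn triple on the right, and neither nitrogen carries a formal charge there.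

One set of geometries, optimised at B3LYP-D3(BJ)/def2-SVP, serves both levels; by reaction energy is meant the difference between the separate, relaxed molecules of the two sides; the energies are electronic, in the gas phase. From B3LYP-D3(BJ)/def2-SVP to B3LYP-D3(BJ)/def2-TZVP this step's reaction energy goes from -21.6 kcal/mol to -27.7 kcal/mol; the shift is -6.1 kcal/mol. In this class, with 110 steps counted, the median shift is -5.9 kcal/mol, with eight of ten between -6.4 kcal/mol and -5.3 kcal/mol; this step is among those counted and lies inside that span. Given a further step of the class, its reaction energy at B3LYP-D3(BJ)/def2-SVP less 5.9 kcal/mol stands for the one at B3LYP-D3(BJ)/def2-TZVP, allowing 0.6 kcal/mol, that span's farthest reach from its median; it is the shift's spread that the margin measures: how near either level comes to the true value is another matter. For this step the rule yields -21.6 kcal/mol less 5.9 kcal/mol, that is -27.5 kcal/mol; at B3LYP-D3(BJ)/def2-TZVP the calculation gives -27.7 kcal/mol, 0.2 kcal/mol away, inside the margin.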